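`CN(C[CH2:7][OH:1])[C:6](C)=[O:3]`

The bonds to make and break here all lie among six atoms, C6, C7, O1, O3, H7 and H1, and you read them off the reaction as drawn: `CN(C[CH2:7][OH:1])[C:6](C)=[O:3]>>CN(C[CH:7]=[O:1])[CH:6](C)[OH:3]`. A carbon-hydrogen bond forms, a hydrogen-oxygen bond forms, a carbon-hydrogen bond breaks, a hydrogen-oxygen bond breaks, a carbon-oxygen single bond becomes a double bond and a carbon-oxygen double bond becomes a single bond: this pattern the step shares with the other members of its class, steps that start from one molecule, all from two public data sets, all recomputed at one level. The sorting looks at the changing bonds and at which of them share an atom, at nothing beyond in the molecule; the members hold up to 10 non-hydrogen atoms.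

What is the molecule you start from? It is an amide of acetic acid: the nitrogen carries a methyl group, the acetyl group and a hydroxyethyl chain. Where are the reacting atoms in it? C6 is the carbonyl carbon of the amide, bonded to a methyl group, to the nitrogen and, by a double bond, to O3. C7 is the carbinol carbon at the end of the chain; it bears O1, H7, a second hydrogen and the methylene carbon bonded to the nitrogen. O1 bears H1. C6 and C7 are joined through the nitrogen and that one methylene carbon.

Now, which hydrogen ends up where? H7 is the one on carbon: C7-H7 breaks and C6-H7 forms. H1 is the one on oxygen: O1-H1 breaks and O3-H1 forms. C7-O1 rises to a double bond, and C6-O3 drops to a single bond. At the saddle point, these reacting atoms form a ring of six atoms. What is new in the product? An aldehyde group at C7, with one hydrogen on that carbon, and at C6 a carbon that bears H7 and a hydroxyl group made of O3 and the former H1.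

The two barriers told here count from the minimum at the reactant end of the path; in this class one molecule passes through the saddle point; all at B3LYP-D3(BJ)/def2-SVP, geometries and harmonic frequencies too, as an ideal gas at 298.15 K and 1 atm. A Gibbs free energy of activation adds to the electronic barrier the changes in zero-point energy, thermal enthalpy and, times minus the temperature, entropy. In free energy the barrier of this step reads 55.0 kcal/mol, in electronic energy 58.6 kcal/mol: they differ by the correction, -3.6 kcal/mol. Counted over 76 of the class's steps, the correction has a median of -3.2 kcal/mol; the middle four fifths reach from -4.3 kcal/mol to -2.5 kcal/mol; the step told here lies inside that range. To estimate a further step of this class, take 3.2 kcal/mol off its electronic barrier and expect to be within 1.1 kcal/mol, as for at least four in five counted steps. On this step the rule predicts 55.4 kcal/mol, the calculation finds 55.0 kcal/mol, 0.4 kcal/mol away, inside the margin.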